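A: How high is the barrier for this step?
B: Start with the drawing. `[CoH:3]<-1(<-[P:4](C)(C)C)(<-[C-]#[O+])(<-[C-]#[O+])<-[CH:2](c2c3c(ncnc3N)n([C@H]3[C@@H]([C@@H]([C@H](O3)CO)F)O)c2)=[CH2:1]1>>[Co:3](<-[C-]#[O+])(<-[P:4](C)(C)C)(<-[C-]#[O+])[C@H:2]([CH3:1])c1c2c(ncnc2N)n(c1)[C@H]1[C@@H]([C@@H]([C@@H](CO)O1)F)O`
A: I see cobalt Co3 with the hydride H3 and a vinyl group, C2 and C1, on a nucleoside. How do I read the marks around the metal?
B: Arrows in the drawing mark ligand atoms that lend electrons to the metal, and arrows from neighbouring carbons stand for one side-on hold.
A: The vinyl group sits at C2 on the pyrrole ring of a base, where a pyrimidine ring with an amino group is fused on. The pyrrole nitrogen carries a furanose sugar with fluorine, hydroxyl and hydroxymethyl groups. What else sits on Co3?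
B: The ligands on Co3 at the start include trimethylphosphine and two carbon monoxide ligands.
A: On the right of the drawing, Co3 sits on C2, and C1 has become a methyl group. What kind of step is that?
B: What happens here is a hydride shift from cobalt to the end carbon of a bound alkene.
A: Which bonds take part, then?
B: C1-H3 forms, and Co3-H3 and Co3-C1 pass into an agostic contact.
A: Does the end form keep any tie between C1 and the metal?
B: The drawing omits it, but at the end H3 and C1 are still held by Co3, an agostic contact.
A: The drawing leaves the shape open. How does the vinyl group sit at the start, and where does P4 stand?
B: The alkene starts lined up with the bond from Co3 to H3. At the start P4 stands opposite H3 on Co3, and at the end it still stands opposite H3.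
A: Which spin state does the complex carry?
B: The complex was taken as a singlet throughout.
A: And the method?
B: The source of both geometries and energies is the neural network potential OrbMol v2; OrbMol v2 imitates ωB97M-V/def2-TZVPD, and a small network trained at this level on like steps corrected geometries and energies alike.
A: Then follow H3. What happens to its two contacts?
B: Co3-H3 runs from 1.47 Å through 1.49 Å at the saddle to 1.62 Å. At the saddle point C1-H3 is 1.66 Å, in the second minimum 1.23 Å.
A: How does the metal keep hold of the two vinyl carbons?
B: At the saddle point Co3-C1 measures 2.11 Å; it is 2.20 Å in the first minimum and 2.12 Å in the second minimum. Co3-C2 runs from 2.10 Å at the saddle point to 1.99 Å in the second minimum.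
A: What happens inside the vinyl group, and to the phosphorus ligand?
B: C2-C1 passes from 1.36 Å through 1.40 Å in the transition state to 1.47 Å. At the saddle point Co3-P4 measures 2.18 Å; it is 2.20 Å in the first minimum and 2.14 Å in the second minimum.
A: What angle does the hydride make with C2 at the top of the path?
B: At the saddle point the angle C2-Co3-H3 comes to 90°.
A: Now the energies. What is the reference?
B: Counting starts at the starting minimum, in gas-phase electronic energy.
A: And the barrier I asked about?
B: The path crosses a saddle point 1.5 kcal/mol above the start.
B: One initial conformer stands behind the barrier.
A: Where does the path end?
B: Counted from the start, the final form is 2.5 kcal/mol lower.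
A: How far can we trust figures of this size?
B: In one direction, forward or back, the barrier lies near the error of the method. The electronic energies include no zero-point energy, and a hydrogen moves in this step.
A: And what lies around this step?
B: Forms with the ligands rearranged were not computed. No other reactive group of the molecule was tested.
B: The earlier and later steps of the cycle were left out. Which carbon ends on cobalt was set by the drawing and not found by the calculation.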